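In the diene `C[C:1]1=[CH:5][CH:7]=[CH:3]C1` a methyl group sits on C1, one terminus of the conjugated system held inside a five-membered ring, while the other terminus, C3, bears only hydrogen and lies next to the ring's methylene group. The partner `C[N:4]=[O:6]` carries a methyl group on N4, which is doubly bonded to O6. On the way to `C[N:4]1[O:6][C@@:1]2(C)[CH:5]=[CH:7][C@@H:3]1C2` two bonds form, C3-N4 and C1-O6, and the reacting atoms close a ring of six atoms at an endo transition state. C7-C5 rises to a double bond, whereas C3-C7, C5-C1 and N4-O6 each drop to a single bond.

The forecaster reasoned that the ring fixes the diene in the shape needed for the cycloaddition, so that the diene should need only slight distortion. It reasoned that the polarised nitroso partner should add readily, and it expected a barrier below that of an all-carbon cycloaddition. The forecaster judged the exchange of two pi bonds for two sigma bonds to be strongly favourable, and it expected the new bicycle to cost little of that release.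

For the energies, barriers are counted from the separated molecules; unless something else is named they are given in electronic energy, in the gas phase, at ωB97M-V/def2-TZVP//B3LYP-D3(BJ)/def2-SVP. For the height of the saddle point, the blind forecast of 11.0 kcal/mol for the barrier in electronic energy above the separated molecules at ωB97M-V/def2-TZVP//B3LYP-D3(BJ)/def2-SVP in the gas phase was 0.2 kcal/mol too high, which counts as a hit. On the energy of the product side, the blind forecast of -27.0 kcal/mol for the reaction energy in electronic energy between the separate, relaxed molecules of the two sides at ωB97M-V/def2-TZVP//B3LYP-D3(BJ)/def2-SVP in the gas phase was 6.1 kcal/mol too low.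

The same saddle point carries other values in other kinds of energy. Zero-point energy comes next: going from electronic energy to electronic energy with zero-point energy at B3LYP-D3(BJ)/def2-SVP in the gas phase raises the barrier, counted from the separated molecules, by 2.6 kcal/mol. The enthalpy of activation is the heat content of the transition state minus that of the starting molecules, thermal terms included. For this quantity the calculation gives a barrier of 12.3 kcal/mol in enthalpy above the separated molecules at ωB97M-V/def2-TZVP//B3LYP-D3(BJ)/def2-SVP in the gas phase. The harmonic free energy yields a barrier of 26.4 kcal/mol in free energy (harmonic, 1 atm) above the separated molecules at ωB97M-V/def2-TZVP//B3LYP-D3(BJ)/def2-SVP in the gas phase, and with the treatment of low modes the result is a barrier of 26.5 kcal/mol in free energy (low modes after Grimme, 1 atm) above the separated molecules at ωB97M-V/def2-TZVP//B3LYP-D3(BJ)/def2-SVP in the gas phase. A change of standard state leads to a barrier of 24.5 kcal/mol in free energy (harmonic, 1 M) above the separated molecules at ωB97M-V/def2-TZVP//B3LYP-D3(BJ)/def2-SVP in the gas phase.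

As to the level of theory, on the geometries optimised at B3LYP-D3(BJ)/def2-SVP, the saddle point's and those of the minima on both sides, the barrier in electronic energy above the separated molecules in the gas phase comes to 2.1 kcal/mol at B3LYP-D3(BJ)/def2-SVP, 8.4 kcal/mol at B3LYP/6-31G(d), 8.7 kcal/mol at M06-2X/6-311+G(d,p) and 10.8 kcal/mol at ωB97M-V/def2-TZVP. In a continuum of acetonitrile, going from the gas phase to the SMD (solvation model based on density) continuum model of acetonitrile at B3LYP-D3(BJ)/def2-SVP, in electronic energy, raises the barrier, counted from the separated molecules, by 1.1 kcal/mol. For toluene, going from the gas phase to the SMD (solvation model based on density) continuum model of toluene at B3LYP-D3(BJ)/def2-SVP, in electronic energy, moves the barrier, counted from the separated molecules, by 0.9 kcal/mol, which counts as about the same.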